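What can be read off the drawing before any number is asked for? The reactant is `NC(=C=O)[C@H](N)C(=O)O`, with labels `N[C@H:3]([C:2](=O)O)[C:4](N)=[C:9]=O`. C3 is a saturated carbon that bears a hydrogen, an amino group and the carboxyl carbon C2. Its neighbour C4 bears a second amino group and is doubly bonded to C9, the carbon of a ketene unit with its own oxygen. The product is `N/[CH:3]=[C:4](/N)[C:9](=O)[C:2](=O)O`. There C2 sits on C9, and the carboxyl group itself is unchanged.

Which bonds have to change between the two drawings? C2-C3 breaks. C2-C9 forms. C9-C4 drops to a single bond, and C4-C3 rises to a double bond. The four reacting atoms C2, C3, C4 and C9 make up a ring of four at the transition state.

What would one guess from the substituents alone? The forecaster reasoned that the amino group on C3 could feed electron density into that carbon as the carboxyl carbon departs. It reasoned that the ketene carbon should be a willing acceptor for the incoming group. The forecaster argued that this push and pull should make the shift cheaper than a bare carbon migration, but that the four-membered ring and the stretching of a carbon-carbon single bond should keep it costly. The forecaster judged the product to be the stabler side, so it expected the forming bond to be less than evenly developed. The forecaster thought that the amino group on C3 drives the cleavage, so it expected the breaking bond to be well stretched, the new contact to be the longer of the two, and the breaking bond to be the further along.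

How long are the two bonds in the picture at the saddle point? The calculation gives this comparison: C2-C3 at the transition state, 2.09 Å, and C2-C9, 2.09 Å, are about the same. On the breaking bond: the blind forecast of 2.15 Å for C2-C3 at the transition state came out 0.06 Å too long, which counts as a hit. On the forming bond: the forecast of 2.20 Å for C2-C9 came out 0.11 Å too long, which counts as a hit.

A distance alone does not tell how much bonding is there, and a definition is needed: charges are IAO charges and bond orders are Wiberg bond orders in the IAO basis, at B3LYP-D3(BJ)/def2-SVP on the data set's geometries. The calculation finds a C2-C3 bond order of 0.37 at the transition state and a C2-C9 bond order of 0.31. On how far each has come: C2-C3 has made 60% of its change in bond order, and C2-C9 has made 35% of its change in bond order. On the two changing bonds: the blind forecast that C2-C3 would be further along than C2-C9 at the transition state has the numbers leaning in its favour: they put C2-C3 ahead, though not by enough on every measure for a firm call. What of the two bonds of the backbone? The calculation gives a C9-C4 bond order of 1.45 at the transition state and a C4-C3 bond order of 1.09. Where is the charge on the carbons of the ring? The calculation puts 0.35 e on C2, 0.32 e on C9 and 0.04 e on C3.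

Which side does the saddle point look like? The calculation says that on average the two forming and breaking bonds stand at 48% of their change in bond order, and the saddle point is central.

Only now does the question of height make sense, and it needs a convention: unless something else is named, an energy here is an electronic energy at B3LYP-D3/TZVP in the gas phase, and a barrier is counted from the reactant as the data set optimised it on its own. The energies are the RGD1 data set's own, at B3LYP-D3/TZVP; the set assigned the saddle point to this reaction with a trained classifier and reports no path followed from it at a DFT level; bond orders and charges are ours, at B3LYP-D3(BJ)/def2-SVP on the data set's geometries. The data set lists this step in the opposite direction: the side told here as the reactant is the one that it lists as the product, and the barrier told here is counted from the data set's own energies of the saddle point and of that side.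

How high is the climb? The calculation gives a barrier of 41.5 kcal/mol in electronic energy at B3LYP-D3/TZVP in the gas phase (above the reactant as the data set optimised it on its own). On the height: the blind forecast of 38.0 kcal/mol for the barrier in electronic energy at B3LYP-D3/TZVP in the gas phase (above the reactant as the data set optimised it on its own) came out 3.5 kcal/mol too low. How do the two sides compare? The calculation gives a -19.0 kcal/mol reaction energy in electronic energy at B3LYP-D3/TZVP in the gas phase (between the molecules of the two sides, each as the data set optimised it on its own). What does the way back cost? For that the calculation gives a reverse barrier of 60.5 kcal/mol in electronic energy at B3LYP-D3/TZVP in the gas phase (above the product as the data set optimised it on its own).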